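How much does the barrier of this step depend on the level of theory?

Let us begin with the drawing: `CC(=O)N[c:9]1o[cH:4][cH:7][cH:8]1.C/[CH:5]=[CH:1]\C=O>>CC(=O)N[C@:9]12O[C@H:4]([CH:7]=[CH:8]1)[C@H:5](C)[C@@H:1]2C=O`. In the five-membered ring on the left, C9 stands next to the ring oxygen and carries the nitrogen of the acetylamino group. C4 stands on the other side of that oxygen and carries a hydrogen. In the second molecule, C1 carries the formyl group and C5 carries the methyl group. Now compare the two sides. C9-C1 forms, and C4-C5 forms. C9-C8, C7-C4 and C1-C5 each drop to a single bond, while C8-C7 rises to a double bond. In the product, the former ring oxygen bridges C9 and C4.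

As drawn, from left to right, this step is a Diels-Alder reaction.

The saddle point and the minima on both sides were optimised at B3LYP-D3(BJ)/def2-SVP. At that saddle point the reacting atoms form a ring of six atoms, and its shape is endo, with the formyl group as the reference group. Every other level is a single point on those geometries. This leaves three open questions. In which direction and by how much does each other level shift the barrier? How high is the barrier at each level? What happens to the reaction energy?

Energies are given in electronic energy at B3LYP-D3(BJ)/def2-SVP in the gas phase and a barrier is counted from the separated molecules, unless something else is named. Take the shifts, and begin with the level that keeps the functional and changes the basis set: with B3LYP-D3(BJ)/def2-SVP as the reference, B3LYP-D3(BJ)/6-31G(d)//B3LYP-D3(BJ)/def2-SVP moves the barrier, counted from the separated molecules, by no more than 0.7 kcal/mol, in electronic energy in the gas phase: the two values count as about the same. For the next level, with B3LYP-D3(BJ)/def2-SVP as the reference, M06-2X/def2-TZVP//B3LYP-D3(BJ)/def2-SVP gives a barrier, counted from the separated molecules, that is 4.6 kcal/mol higher, in electronic energy in the gas phase. The same question goes to another functional, and here with B3LYP-D3(BJ)/def2-SVP as the reference, ωB97M-V/def2-TZVP//B3LYP-D3(BJ)/def2-SVP gives a barrier, counted from the separated molecules, that is 4.7 kcal/mol higher, in electronic energy in the gas phase. One functional remains, and it comes with two basis sets. On the first of them, with B3LYP-D3(BJ)/def2-SVP as the reference, ωB97X-D/6-311+G(d,p)//B3LYP-D3(BJ)/def2-SVP gives a barrier, counted from the separated molecules, that is 3.7 kcal/mol higher, in electronic energy in the gas phase. On the second, with B3LYP-D3(BJ)/def2-SVP as the reference, ωB97X-D/def2-TZVP//B3LYP-D3(BJ)/def2-SVP gives a barrier, counted from the separated molecules, that is 5.1 kcal/mol higher, in electronic energy in the gas phase.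

Now the barriers themselves, level by level in that same order. The barrier in electronic energy above the separated molecules in the gas phase, always with the saddle point and the minima on both sides as optimised at B3LYP-D3(BJ)/def2-SVP, comes to 12.5 kcal/mol at B3LYP-D3(BJ)/def2-SVP, 11.8 kcal/mol at B3LYP-D3(BJ)/6-31G(d), 17.1 kcal/mol at M06-2X/def2-TZVP, 17.2 kcal/mol at ωB97M-V/def2-TZVP, 16.2 kcal/mol at ωB97X-D/6-311+G(d,p) and 17.6 kcal/mol at ωB97X-D/def2-TZVP.

Then there is the step from end to end, from the two separate molecules on the left to the relaxed product on the right. The calculation gives a reaction energy of -6.5 kcal/mol in electronic energy between the separate, relaxed molecules of the two sides at B3LYP-D3(BJ)/def2-SVP in the gas phase, and the level sharing its functional gives a reaction energy of -8.8 kcal/mol in electronic energy between the separate, relaxed molecules of the two sides at B3LYP-D3(BJ)/6-31G(d)//B3LYP-D3(BJ)/def2-SVP in the gas phase. The following two functionals bring a reaction energy of -10.0 kcal/mol in electronic energy between the separate, relaxed molecules of the two sides at M06-2X/def2-TZVP//B3LYP-D3(BJ)/def2-SVP in the gas phase and a reaction energy of -14.3 kcal/mol in electronic energy between the separate, relaxed molecules of the two sides at ωB97M-V/def2-TZVP//B3LYP-D3(BJ)/def2-SVP in the gas phase. The remaining functional, on its two basis sets, gives a reaction energy of -13.2 kcal/mol in electronic energy between the separate, relaxed molecules of the two sides at ωB97X-D/6-311+G(d,p)//B3LYP-D3(BJ)/def2-SVP in the gas phase and a reaction energy of -10.4 kcal/mol in electronic energy between the separate, relaxed molecules of the two sides at ωB97X-D/def2-TZVP//B3LYP-D3(BJ)/def2-SVP in the gas phase.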